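Look at the board with me: `[N-:7]=[N+:5]=[O:3].CCC[C:1](C)=[CH2:9]>>CCC[C@:1]1(C)[O:3][N:5]=[N:7][CH2:9]1`. What sits on the reacting atoms? C1 carries a methyl group and a propyl chain and has no hydrogen at all, while its neighbour C9 is a bare methylene end with two hydrogens. The other molecule has no groups whatever: three atoms in a row, with O3 at one end, N5 in the middle with a formal positive charge, and N7 at the other end with a formal negative charge. Partner A is `[N-:7]=[N+:5]=[O:3]`, which bears O3, N5 and N7, and partner B is `[CH2:9]=[C:1](C)CCC`, which bears C1 and C9. As drawn, from left to right, this step is a 1,3-dipolar cycloaddition of nitrous oxide to an alkene.

Which bonds have to change? Two bonds form: O3-C1 and N7-C9. You can see that each end of partner A reaches for one alkene carbon, so a ring closes. In the drawn product that ring has five atoms, one oxygen, two nitrogens and two carbons. C1-C9 drops to a single bond, and O3-N5 drops to a single bond as well.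

What would you predict from this alone? The forecaster reasoned that partner A would be a poor dipole with a low-lying pi system. It thought that the two alkyl groups on C1 would raise the filled pi orbital of partner B and make C9 the more nucleophilic carbon. The terminal nitrogen N7 should then attack C9, and partial positive character should develop at the tertiary C1. The forecaster expected N7-C9 to be further along than O3-C1 at the transition state, because the oxygen end should be the less reactive one. The forecaster concluded that O3-C1 would be clearly longer than N7-C9 there. The forecaster also reasoned that organising two molecules would add to the barrier, and that alkyl donation would trim it.

Now to the saddle point, the structure with a single imaginary frequency of 436i cm-1. The forming bonds there measure 2.15 Å for O3-C1 and 2.01 Å for N7-C9 at the transition state. The forecast of 2.40 Å for O3-C1 turned out 0.25 Å too long. At the nitrogen end, the forecast of 2.05 Å for N7-C9 turned out 0.04 Å too long, which counts as a hit. For scale, take the finished ring, which has O3-C1 at 1.46 Å at the product end of the path and N7-C9 at 1.47 Å.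

How far has each bond come? By bond order is meant the Wiberg bond order in the IAO basis, by charge the IAO charge, at B3LYP-D3(BJ)/def2-SVP. O3-C1 has made 32% of its change in bond order at the transition state, and N7-C9 has made 45% of its change in bond order. The blind forecast that N7-C9 would be further along than O3-C1 at the transition state has the numbers leaning in its favour: they put N7-C9 ahead, though not by enough on every measure for a firm call. Turn to the old multiple bonds, where you find a C1-C9 bond order of 1.47 at the transition state and an O3-N5 bond order of 1.39. Where between the two ends does the saddle point lie? The transition state is early, and the path runs in one stage.

Which partner gives electrons on the way there? Partner B has given up 0.19 e of charge at the transition state, and partner A has taken up 0.19 e of charge at the transition state. And the frontier orbitals? The gap from the HOMO of partner A to the LUMO of partner B at B3LYP-D3(BJ)/def2-SVP, 9.9 eV, is larger than the gap from the HOMO of partner B to the LUMO of partner A at B3LYP-D3(BJ)/def2-SVP, 6.2 eV.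

How high is the climb to this point? For the energies, unless something else is named, barriers are counted from the complex of the two partners and given in free energy (low modes after Grimme, 1 atm), in the gas phase, at ωB97X-D/def2-TZVP//B3LYP-D3(BJ)/def2-SVP. The calculation gives a barrier of 34.7 kcal/mol at ωB97X-D/def2-TZVP//B3LYP-D3(BJ)/def2-SVP in the gas phase, in free energy (low modes after Grimme, 1 atm), above the complex of the two partners. The blind forecast of 31.0 kcal/mol for the barrier in free energy (low modes after Grimme, 1 atm) above the complex of the two partners at ωB97X-D/def2-TZVP//B3LYP-D3(BJ)/def2-SVP in the gas phase turned out 3.7 kcal/mol too low. And where does the step end? It closes with a reaction energy of -2.5 kcal/mol at ωB97X-D/def2-TZVP//B3LYP-D3(BJ)/def2-SVP in the gas phase, in free energy (low modes after Grimme, 1 atm), between the minima at the two ends of the path.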